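Take the reaction as drawn and read it with me from left to right: `CCC[C:7]#[N+:8][S-:1].COC(=O)[C:5]#[C:9]C(F)(F)F>>CCC[c:7]1[n:8][s:1][c:5](C(=O)OC)[c:9]1C(F)(F)F`. What sits on the reacting atoms? On the left you have a nitrile sulfide, in which C7 carries a propyl chain, N8 bears a formal positive charge and S1, at the far end, bears a formal negative charge. Beside it stands an alkyne with no hydrogen on either end: C5 carries the methyl ester group, attached through its carbonyl carbon, and C9 carries the trifluoromethyl group. The step drawn here, read from left to right, is a 1,3-dipolar cycloaddition of a nitrile sulfide to an alkyne.

Which atoms meet? Follow the labels across the arrow. C7 has no bond to C9 on the left and is joined to it on the right, so C7-C9 is a new carbon-carbon bond. S1 likewise finds a partner at the other end of the alkyne, so S1-C5 is a new carbon-sulfur bond. Two bonds form, then, and notice the pairing: the carbon with the propyl chain meets the carbon with the trifluoromethyl group, and the sulfur meets the carbon with the ester. And what of the two triple bonds? C7-N8 and C9-C5 are each drawn triple on the left, and on the right each is a bond inside the ring. What is new on the right is that ring of five atoms, closed through S1-C5 and C7-C9, with its three substituents in place on carbon and the formal charges gone from N8 and S1.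

On geometries from B3LYP-D3(BJ)/def2-SVP throughout: electronic energies in the gas phase, with barriers from the complex of the two partners. A complex of the two molecules lies 12.4 kcal/mol below them at B3LYP-D3(BJ)/def2-SVP, and the saddle point 1.5 kcal/mol below them: counted from the separated molecules the barrier would be negative, so the barriers here count from the complex. One caution: in a basis of this size each partner borrows the other's basis functions once the two are close, which lowers the complex and the transition state by a few kcal/mol against the separated molecules (basis-set superposition). 10.9 kcal/mol at B3LYP-D3(BJ)/def2-SVP, 12.4 kcal/mol at ωB97M-V/def2-TZVP: this step's barrier moves by +1.5 kcal/mol between the two. The class's own record, 363 steps computed alike: a median move of +2.1 kcal/mol, eight of ten from +0.8 kcal/mol to +3.1 kcal/mol: this step lies inside that span. In eight of ten or more of these steps the class's median, added to the barrier at B3LYP-D3(BJ)/def2-SVP, gave the barrier at ωB97M-V/def2-TZVP to within 1.3 kcal/mol: on a next step of the class computed alike allow for that much. For this step too the sum came within the allowance: 13.0 kcal/mol, 0.6 kcal/mol from its barrier at ωB97M-V/def2-TZVP; with nothing added the two barriers lie 1.5 kcal/mol apart; this step is itself among the 363 steps counted.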